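The step `C1C[CH:9]([OH:1])C1>>[H][H].C1C[C:9](=[O:1])C1` starts from a single molecule, cyclobutanol, `[OH:1][CH:9]1CCC1`, whose four-membered carbon ring carries a hydroxyl group on C9; C9 also bears the hydrogen H9 and is flanked by two methylene groups of the ring, with the third methylene group opposite it. This step is classed by the bonds that change in it: a hydrogen-hydrogen bond forms, a carbon-hydrogen bond breaks, a hydrogen-oxygen bond breaks and a carbon-oxygen single bond becomes a double bond; the other members are steps that start from one molecule, taken from two public data sets and computed anew, that share this pattern. Of a structure only the changing bonds, and which of them have an atom in common, decide on membership; 9 non-hydrogen atoms is the largest member's size. Four atoms react: C9 and O1, which are directly bonded in the alcohol, H9 on C9, and H1 on O1. C9 has four single bonds as drawn, to two ring carbons, to O1 and to H9. The two departing hydrogens thus stand on neighbouring atoms, one on carbon and one on oxygen, and no bond joins them in the reactant. No atom in the drawing carries a formal charge, and no second reactant takes part. The C9-H9 bond breaks and the O1-H1 bond breaks. The H1-H9 bond forms and gives molecular hydrogen, `[H][H]`. At the saddle point the reacting atoms C9, O1, H1 and H9 form a four-membered ring. The O1-C9 bond rises to a double bond, and the second product is the ketone cyclobutanone, `[O:1]=[C:9]1CCC1`, in which C9 bears no hydrogen and O1 is bonded to C9 alone. The geometries come from B3LYP-D3(BJ)/def2-SVP; the barriers, electronic energies in the gas phase, count from the minimum at the reactant end of the path. From B3LYP-D3(BJ)/def2-SVP to ωB97M-V/def2-TZVP this step's barrier goes from 84.7 kcal/mol to 87.3 kcal/mol: by +2.6 kcal/mol. For that change the class's median is +2.6 kcal/mol over 106 steps computed alike; eight of ten lie between +1.9 kcal/mol and +5.4 kcal/mol; this step lies inside that span. A median move of +2.6 kcal/mol is less than the scatter around it: the allowance counts for more than the median; for a next step of this class computed alike, add the class's median to its barrier at B3LYP-D3(BJ)/def2-SVP and allow 2.8 kcal/mol either way for the barrier at ωB97M-V/def2-TZVP: it held in eight of ten or more of these steps. With nothing added this step's barriers at B3LYP-D3(BJ)/def2-SVP and at ωB97M-V/def2-TZVP lie 2.6 kcal/mol apart; adding the median gives 87.3 kcal/mol and leaves 0.0 kcal/mol: within the allowance. This step belongs to the 106 steps counted.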